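How high is the barrier when a pyridine ring on rhodium hands its hydrogen to the carboxylate beside it? The step reads: `[Rh+2:1]<-1<-2<-3<-4(<-[cH-]5[cH]1[cH]4[cH]2[cH]35)(<-[n:7]1c(c(NC)ccc1-c1[cH:5]cncc1)C(=O)[NH2:2])[O:6]C(C(C)(C)C)=[O:3]>>[Rh+2:1]1<-2<-3<-4<-5(<-[O:6]=C(C(C)(C)C)[OH:3])(<-[n:7]6c(-c7[c:5]1cncc7)ccc(NC)c6C([NH2:2])=O)<-[cH]1[cH]2[cH-]3[cH]4[cH]15`. What happens here is a metalation of an aromatic carbon by rhodium, with the proton passed to a bound carboxylate. At the start Rh1 holds cyclopentadienyl and pivalate. A third ligand holds the metal through N7, the nitrogen of a pyridine ring with a primary amide on the carbon next to N7 and a methylamino group on the carbon beyond it. That ring carries a second pyridine ring, and C5, with its hydrogen H5, belongs to this second ring. The neural network potential OrbMol v2 yielded both energies and geometries. In the drawing Rh1-C5 and H5-O3 form while C5-H5 breaks. The carboxylate stays on Rh1 through O6 alone, and the product holds pivalic acid on the metal. The tert-butyl group and the cyclopentadienyl ring take no part in the bond changes.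

The drawing leaves questions open. How far must C5 travel to reach Rh1? How far along is the hydrogen on its way at the saddle point, and along what line does it pass? What happens around the metal? Does the amide hydrogen H2 keep its contact with O6?

The carbon comes first. At the start C5 is within reach of Rh1, a contact that is not drawn. At the start Rh1-C5 is 2.44 Å, at the transition state 2.18 Å, at the end 2.01 Å. The moving hydrogen comes next. C5-H5 runs from 1.08 Å at the start to 1.26 Å in the transition structure. At the transition state H5-O3 is 1.41 Å, at the end 0.98 Å. The angle C5-H5-O3 measures 167° in the transition structure. The metal holds its other ligands throughout. At the transition state Rh1-O6 stands at 2.09 Å; it is 2.05 Å at the start and 2.16 Å at the end. The angle O6-Rh1-C5 is 98° in the transition structure. At the saddle point the angle N7-Rh1-C5 is 79°, at the end 80°. The amide side remains. At the start the distance H2···O6 is 1.9 Å, at the saddle point 1.9 Å, at the end 2.1 Å.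

The energies follow. OrbMol v2 was fitted to ωB97M-V/def2-TZVPD; a small network taught at that level on like steps corrected its electronic energies. The system carries one positive charge overall, with no counterion. The measure is gas-phase electronic energy, from the starting form. The barrier is a climb of 10.1 kcal/mol to the saddle point. A single initial conformer lies behind the barrier. The second minimum sits 9.6 kcal/mol below the first. Electronic energies hold no zero-point energy, while a hydrogen moves in this step. Opening the carboxylate chelate comes before this step and is not in the barrier. The earlier and later steps of the cycle were not calculated.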